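Bonds to make and break in `O=c1o[cH:6][cH:9][cH:8][cH:7]1.c1coc([CH:3]=[CH2:5])c1>>O=C1O[C@@H:6]2[CH:9]=[CH:8][C@H:7]1[CH2:5][C@@H:3]2c1ccco1`: C7-C5 and C6-C3 form, and C5-C3 drops to a single bond. The step drawn here, read from left to right, is a Diels-Alder reaction of a 2-pyrone with an alkene. Left side, two molecules. The pyrone is a six-membered ring of five carbons and one oxygen, with a carbonyl group on the carbon between the ring oxygen and C7. Its other four ring carbons, each carrying one hydrogen, run C6, C9, C8, C7, so the two carbons that take new bonds are the ends of that run: C6 is bonded to the ring oxygen, and C7 to the carbonyl carbon. The alkene is a vinylfuran. C5 is its terminal methylene end, and C3 is the inner alkene carbon, carrying one hydrogen and the furan ring, attached through the furan carbon next to the furan oxygen. Inside the pyrone ring, C9-C6 drops to a single bond, C7-C8 drops to a single bond, and C8-C9 rises to a double bond. Right side, one molecule, the bicyclic lactone `O=C1O[C@@H:6]2[CH:9]=[CH:8][C@H:7]1[CH2:5][C@@H:3]2c1ccco1`. C6 and C7 are its bridgeheads, linked by three two-atom bridges: the lactone unit, C9 and C8, and C3 and C5. The drawing fixes C6, C7 and C3 as stereocentres. Everything here is at B3LYP-D3(BJ)/def2-SVP in the gas phase, the geometries and harmonic frequencies too; the class is one in which two molecules become one; for both reaction energies the reactant side's energy is taken off the product side's: a difference between the separate, relaxed molecules of the two sides. This step's reaction energy is -21.2 kcal/mol in electronic energy and -16.7 kcal/mol with zero-point energy: a correction of +4.5 kcal/mol. Zero-point energy is what vibrations hold even at absolute zero; where two molecules join, part of their translation and rotation turns into new vibrations, which add to the product side's zero-point energy. Over 22,029 computed steps of every class in which two molecules become one (up to 28 non-hydrogen atoms), +4.5 kcal/mol is the median correction, and from +3.4 kcal/mol to +5.6 kcal/mol lie four in five; so a step of no known class is estimated by its electronic reaction energy plus 4.5 kcal/mol, with 1.1 kcal/mol as the margin. That margin comes from the classes counted, most of them cycloadditions, and holds less often outside them. For the 317 steps counted in this class alone the correction has a median of +4.5 kcal/mol and spans +4.1 kcal/mol to +4.9 kcal/mol in four cases of five; this step lies inside that range. With the class known, add 4.5 kcal/mol to a further step's electronic reaction energy to get the one with zero-point energy, with a margin of 0.4 kcal/mol (how far that range reaches from its median); a margin here is on the correction alone, not on the reaction energy's own accuracy. On this step the rule by the count of molecules gives -16.7 kcal/mol, which is the computed value to the tenth. With the class's median, -21.2 kcal/mol plus 4.5 kcal/mol, the estimate for this step, -16.7 kcal/mol, meets the computed value to the tenth; of the two rules neither lands nearer.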